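`CC/[CH:5]=[N+:6](/C)[CH2-:9].N#CC[C:2]#[CH:8]`

The question: what does the group on C2 do to the barrier of this ring closure, and which other computed quantity goes with that barrier?

The same ylide, `[CH2-:9]/[N+:6](C)=[CH:5]\CC`, serves all five members: C5 bears an ethyl group and one hydrogen, N6 bears a methyl group and the positive charge, and C9 is a methylene end with the negative charge. In the alkyne partner, C8 bears hydrogen and C2 bears the group that varies. The cyanomethyl member shows the whole change: `CC/[CH:5]=[N+:6](/C)[CH2-:9].N#CC[C:2]#[CH:8]>>CC[C@H:5]1[N:6](C)[CH2:9][C:2](CC#N)=[CH:8]1`. Two bonds form, C5-C8 and C9-C2, and the reacting atoms make a ring of five atoms at the transition state. C5-N6 drops to a single bond, and the triple bond between C2 and C8 is drawn as a double bond in the product.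

The members differ only in what C2 carries. In `[CH:8]#[C:2]CC#N` a methylene carbon links C2 to the cyano group. In `[CH:8]#[C:2]c1ncco1` C2 is bonded to the carbon of a five-membered ring that lies between nitrogen and oxygen, and in `[CH:8]#[C:2]c1ccncc1` to the carbon of a six-membered ring that stands opposite the ring nitrogen. In `[CH:8]#[C:2]CC(=O)OC` a methylene link returns, this time with the ester group on it. In `[CH:8]#[C:2]C1OCCO1` C2 is bonded to a saturated ring carbon that carries two oxygens. As drawn, two members link C2 to an unsaturated ring carbon and three link it to a saturated carbon.

The forecaster reasoned that the ylide would react best with alkynes that have a lowered empty orbital. It expected that groups conjugated directly to the triple bond would do this best. The forecaster expected that the 4-pyridyl member would have the lowest barrier. It expected that the oxazol-2-yl member would be second, with a slightly weaker pull through conjugation. The forecaster reasoned that the three groups on a saturated carbon would act only inductively. It expected that the cyanomethyl member would come next, with the strongest inductive pull of the three. The (methoxycarbonyl)methyl member would follow, withdrawing less through its methylene. The forecaster judged that the 1,3-dioxolan-2-yl member would have the highest barrier, because its acetal carbon would stand in the way of C9 and its oxygen lone pairs could donate back toward the alkyne; the second premise is mistaken, as the saturated acetal carbon keeps those lone pairs out of conjugation with the triple bond.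

The setting, unless another is named: electronic energy, ωB97M-V/def2-TZVP//B3LYP-D3(BJ)/def2-SVP, the gas phase, with a barrier measured from the complex of the two partners. On the ranking of the five barriers, the blind forecast that the barriers would rise in the order the 4-pyridyl member, the oxazol-2-yl member, the cyanomethyl member, the (methoxycarbonyl)methyl member and the 1,3-dioxolan-2-yl member does not hold: in rising order of the barrier in electronic energy above the complex of the two partners at ωB97M-V/def2-TZVP//B3LYP-D3(BJ)/def2-SVP in the gas phase: the 1,3-dioxolan-2-yl member, 2.8 kcal/mol, and the 4-pyridyl member, 3.0 kcal/mol, and the oxazol-2-yl member, 3.0 kcal/mol, about the same; the cyanomethyl member, 4.1 kcal/mol; the (methoxycarbonyl)methyl member, 5.3 kcal/mol. Across these members there is a range of 2.5 kcal/mol between the lowest and the highest value of the barrier in electronic energy above the complex of the two partners at ωB97M-V/def2-TZVP//B3LYP-D3(BJ)/def2-SVP in the gas phase in the series.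

Reaction energy is the first quantity to set beside the barriers. For the five ring closures, in rising order of the reaction energy in electronic energy between the minima at the two ends of the path at ωB97M-V/def2-TZVP//B3LYP-D3(BJ)/def2-SVP in the gas phase: the oxazol-2-yl member, -85.7 kcal/mol, and the 1,3-dioxolan-2-yl member, -84.9 kcal/mol, about the same; the 4-pyridyl member, -83.0 kcal/mol, and the cyanomethyl member, -82.9 kcal/mol, about the same; the (methoxycarbonyl)methyl member, -81.3 kcal/mol. Does the reaction energy go along with the barrier here?

Among the five members, in every pair that differs in both, the lower barrier in electronic energy above the complex of the two partners at ωB97M-V/def2-TZVP//B3LYP-D3(BJ)/def2-SVP in the gas phase goes with the lower reaction energy between the minima at the two ends of the path; in one further pair the barrier differs though the reaction energy does not.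

Now the transition states themselves. Bond orders are Wiberg bond orders in the IAO basis, at B3LYP-D3(BJ)/def2-SVP. The transition state is early in all five members. How evenly do the two new bonds build up? In rising order of the synchronicity at the transition state: the 4-pyridyl member, 0.73, and the oxazol-2-yl member, 0.74, about the same; the (methoxycarbonyl)methyl member, 0.97, and the 1,3-dioxolan-2-yl member, 0.99, and the cyanomethyl member, 1.00, about the same.

Bond by bond, C9-C2 has covered 17% of the way to its product bond order at the transition state of the cyanomethyl member, and at the transition state of the cyanomethyl member, C5-C8 and C9-C2 are about equally far along. Turning to the ring-linked alkynes, C5-C8 has covered 19% of the way to its product bond order at the transition state of the oxazol-2-yl member, and C9-C2 has covered 11% of the way to its product bond order. For the other ring-linked alkyne, C5-C8 has covered 17% of the way to its product bond order at the transition state of the 4-pyridyl member, and C9-C2 has covered 10% of the way to its product bond order. Back on a methylene link, C9-C2 has covered 18% of the way to its product bond order at the transition state of the (methoxycarbonyl)methyl member, and C5-C8 and C9-C2 are about equally far along at the transition state of the (methoxycarbonyl)methyl member. With the saturated ring on C2, C9-C2 has covered 15% of the way to its product bond order at the transition state of the 1,3-dioxolan-2-yl member, and C5-C8 and C9-C2 are about equally far along at the transition state of the 1,3-dioxolan-2-yl member.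

Does the share of its change in bond order that C9-C2 has made go along with the barrier here?

Among the five members, in every pair that differs in both, the lower barrier in electronic energy above the complex of the two partners at ωB97M-V/def2-TZVP//B3LYP-D3(BJ)/def2-SVP in the gas phase goes with the smaller share of its change in bond order that C9-C2 has made at the transition state; in three further pairs the barrier differs though that share does not.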